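Let us look at what sits on the reacting atoms in `Br/[CH:2]=[CH:1]/[CH:3]=[CH2:4].O=C1OCC[C:5]1=[CH2:8]>>O=C1OCC[C@:5]12[CH2:4][CH:3]=[CH:1][C@H:2](Br)[CH2:8]2`. C2 carries the bromine and C4 is a methylene end of the diene. In the dienophile, C8 is a methylene end, and C5 is a ring carbon of the five-membered lactone, right next to the carbonyl group.

As drawn, from left to right, this step is a Diels-Alder reaction.

Two bonds form, C4-C5 and C2-C8. C3-C1 rises to a double bond, while C4-C3, C1-C2 and C5-C8 each drop to a single bond. C5 becomes the spiro atom shared by the lactone and a new six-membered ring.

How high should the climb be? The forecaster reasoned that conjugation with the ester carbonyl should lower the empty orbital of the dienophile. The forecaster judged that the bromine should perturb the diene only modestly. As for the energy of the whole step, the forecaster reasoned that trading two pi bonds for two sigma bonds should be strongly favourable. It reasoned that the lost conjugation and the new spiro centre at C5 should pay back part of that gain. It also expected a cost from joining the new ring to the lactone.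

Now we turn to the energies. What follows is electronic energy at ωB97M-V/def2-TZVP on geometries from B3LYP-D3(BJ)/def2-SVP in the gas phase, with each barrier counted from the separated molecules, wherever nothing else is named.

The calculation finds an 18.4 kcal/mol barrier in electronic energy above the separated molecules at ωB97M-V/def2-TZVP//B3LYP-D3(BJ)/def2-SVP in the gas phase. The blind forecast of 19.5 kcal/mol for the barrier in electronic energy above the separated molecules at ωB97M-V/def2-TZVP//B3LYP-D3(BJ)/def2-SVP in the gas phase proved 1.1 kcal/mol too high, which counts as a hit.

We now walk along the kinds of energy on the board. Next in line is a 20.2 kcal/mol barrier in electronic energy with zero-point energy above the separated molecules at ωB97M-V/def2-TZVP//B3LYP-D3(BJ)/def2-SVP in the gas phase. Enthalpy comes with a 19.4 kcal/mol barrier in enthalpy above the separated molecules at ωB97M-V/def2-TZVP//B3LYP-D3(BJ)/def2-SVP in the gas phase.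

The free energy of activation is the free-energy difference between the saddle point and its starting point, the quantity that sets the rate constant in transition-state theory.

The harmonic treatment gives a 33.8 kcal/mol barrier in free energy (harmonic, 1 atm) above the separated molecules at ωB97M-V/def2-TZVP//B3LYP-D3(BJ)/def2-SVP in the gas phase. Treating the low modes after Grimme gives a 34.3 kcal/mol barrier in free energy (low modes after Grimme, 1 atm) above the separated molecules at ωB97M-V/def2-TZVP//B3LYP-D3(BJ)/def2-SVP in the gas phase. A change of standard state brings us to a 31.9 kcal/mol barrier in free energy (harmonic, 1 M) above the separated molecules at ωB97M-V/def2-TZVP//B3LYP-D3(BJ)/def2-SVP in the gas phase. The low-mode treatment in that standard state stands at a 32.4 kcal/mol barrier in free energy (low modes after Grimme, 1 M) above the separated molecules at ωB97M-V/def2-TZVP//B3LYP-D3(BJ)/def2-SVP in the gas phase.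

From where do we count the climb? Counted from the complex of the two partners the barrier in electronic energy at B3LYP-D3(BJ)/def2-SVP in the gas phase is 4.5 kcal/mol higher than counted from the separated molecules. One caution: in a basis of this size each partner borrows the other's basis functions once the two are close, which lowers the complex and the transition state by a few kcal/mol against the separated molecules (basis-set superposition).

On that second count we have a 21.6 kcal/mol barrier in electronic energy above the complex of the two partners at ωB97M-V/def2-TZVP//B3LYP-D3(BJ)/def2-SVP in the gas phase. The same zero gives a 25.2 kcal/mol barrier in free energy (low modes after Grimme, 1 atm) above the complex of the two partners at ωB97M-V/def2-TZVP//B3LYP-D3(BJ)/def2-SVP in the gas phase.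

Where does the step lead? The path ends with a -45.9 kcal/mol reaction energy in electronic energy between the minima at the two ends of the path at ωB97M-V/def2-TZVP//B3LYP-D3(BJ)/def2-SVP in the gas phase. The same path shows a -42.7 kcal/mol reaction energy in electronic energy between the minima at the two ends of the path at B3LYP-D3(BJ)/def2-SVP in the gas phase. The two sides give a -49.0 kcal/mol reaction energy in electronic energy between the separate, relaxed molecules of the two sides at ωB97M-V/def2-TZVP//B3LYP-D3(BJ)/def2-SVP in the gas phase. The blind forecast of -34.0 kcal/mol for the reaction energy in electronic energy between the separate, relaxed molecules of the two sides at ωB97M-V/def2-TZVP//B3LYP-D3(BJ)/def2-SVP in the gas phase proved 15.0 kcal/mol too high.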